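Four labelled atoms carry the change in `CC/[N:7]=[C:3](\COC(C)=O)[N:1](C)[C:8](C)=O>>CC[N:7](/[C:3](COC(C)=O)=[N:1]/C)[C:8](C)=O`. On the left, N1 bears a methyl group and the acetyl carbon C8. N7 bears an ethyl group and is double-bonded to C3. C3 is bonded to both nitrogens and also bears a methylene group that carries an ester group. On the right, C8 is bonded to N7, which retains its ethyl group, and N1, with its methyl group, is double-bonded to C3. The ester group on the methylene carbon is drawn alike on both sides. Read from the two structures, C8-N7 forms and C8-N1 breaks; N1-C3 rises to a double bond and C3-N7 drops to a single bond. As drawn, from left to right, this step is a 1,3-shift of an acyl group between the two nitrogens of an amidine.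

What height belongs to this change? One saddle point can be quoted as several different numbers, all of them correct, and the question divides. In which kind of energy is the barrier given, and from which starting point is it counted? Barriers are counted from the reactant at its lowest located minimum; unless something else is named they are given in electronic energy, in the gas phase, at ωB97M-V/def2-TZVP//B3LYP-D3(BJ)/def2-SVP. For this step the calculation finds a 34.2 kcal/mol barrier in electronic energy above the reactant at its lowest located minimum at ωB97M-V/def2-TZVP//B3LYP-D3(BJ)/def2-SVP in the gas phase.

The bare electronic energy is the first entry in a sequence of kinds. Zero-point energy is the energy of vibration that a molecule retains even in its ground vibrational state. With that term in place, the computed climb is a 32.9 kcal/mol barrier in electronic energy with zero-point energy above the reactant at its lowest located minimum at ωB97M-V/def2-TZVP//B3LYP-D3(BJ)/def2-SVP in the gas phase. Enthalpy is the next kind, and for it the saddle point stands at a 32.6 kcal/mol barrier in enthalpy above the reactant at its lowest located minimum at ωB97M-V/def2-TZVP//B3LYP-D3(BJ)/def2-SVP in the gas phase. Free energy comes after that, and the harmonic treatment yields a 33.8 kcal/mol barrier in free energy (harmonic, 1 atm) above the reactant at its lowest located minimum at ωB97M-V/def2-TZVP//B3LYP-D3(BJ)/def2-SVP in the gas phase. Going from electronic energy to free energy (harmonic, 1 atm) at B3LYP-D3(BJ)/def2-SVP in the gas phase moves the barrier, counted from the reactant at its lowest located minimum, by 0.4 kcal/mol, which counts as about the same. The treatment of the low modes is a separate choice, and here the optimised structures yield a 33.1 kcal/mol barrier in free energy (low modes after Grimme, 1 atm) above the reactant at its lowest located minimum at ωB97M-V/def2-TZVP//B3LYP-D3(BJ)/def2-SVP in the gas phase. Going from electronic energy to free energy (low modes after Grimme, 1 atm) at B3LYP-D3(BJ)/def2-SVP in the gas phase lowers the barrier, counted from the reactant at its lowest located minimum, by 1.1 kcal/mol. The standard state is the final choice in this sequence. At the other standard state, the harmonic treatment comes to a 33.8 kcal/mol barrier in free energy (harmonic, 1 M) above the reactant at its lowest located minimum at ωB97M-V/def2-TZVP//B3LYP-D3(BJ)/def2-SVP in the gas phase. The treatment after Grimme comes to a 33.1 kcal/mol barrier in free energy (low modes after Grimme, 1 M) above the reactant at its lowest located minimum at ωB97M-V/def2-TZVP//B3LYP-D3(BJ)/def2-SVP in the gas phase.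

The starting point remains to be settled. This step has one reacting molecule, and the path itself ends at a minimum on the reactant side, which serves as a starting point of its own. Counted from there, the same saddle point stands at a 32.2 kcal/mol barrier in electronic energy above the minimum at the reactant end of the path at ωB97M-V/def2-TZVP//B3LYP-D3(BJ)/def2-SVP in the gas phase.

Where does the step lead? The step has a reaction energy in electronic energy between the minima at the two ends of the path at B3LYP-D3(BJ)/def2-SVP in the gas phase that comes to 0.5 kcal/mol. The step shows a reaction energy in electronic energy between the minima at the two ends of the path at ωB97M-V/def2-TZVP//B3LYP-D3(BJ)/def2-SVP in the gas phase that comes to 0.6 kcal/mol.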